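Which of the two new bonds has come further when I reach the saddle point?

I start from the structures: `O=[N+]([O-])c1ccc([C:6]#[CH:1])cc1.C1CO[BH:4]O1>>O=[N+]([O-])c1ccc(/[CH:6]=[CH:1]/[B:4]2OCCO2)cc1`.

The step drawn here, read from left to right, is a hydroboration of an alkyne by a free monomeric borane, boron and hydrogen adding to one side over four centres.

Partner A is `[CH:1]#[C:6]c1ccc([N+](=O)[O-])cc1`, which bears C1 and C6, and partner B is `[BH:4]1OCCO1`, which bears B4 and H4.

I read the left side. C1 is the end of the alkyne and carries its own hydrogen. C6 is the inner alkyne carbon, and it is joined to a benzene ring. That ring carries a nitro group para to the alkyne. Partner B is a five-membered ring of boron, two oxygens and two carbons. B4 carries H4 and both ring oxygens.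

Now the right side. C1-B4 forms. C6-H4 forms. B4-H4 breaks. So two bonds form and one breaks. C1-C6 is drawn triple on the left and double on the right. H4 ends up on C6, and boron ends up on C1.

Does anything stand between the two ends of this path? Along the path the bonds change in one stage. I go straight to the saddle point. It has a single imaginary frequency of 662i cm-1. The optimised structure has C1-B4 at 1.77 Å and C6-H4 at 1.70 Å and B4-H4 at 1.27 Å at the transition state.

Lengths are one measure, and I want a second. By bond order is meant the Wiberg bond order in the IAO basis, by charge the IAO charge, at B3LYP-D3(BJ)/def2-SVP. Now my opening question. At the transition state, C1-B4 is further along than C6-H4, because the bond order of C1-B4 at the transition state, 0.52, is larger than that of C6-H4, 0.16. I take the bonds one at a time. C1-B4 stands at 51% of its change in bond order at the transition state. C6-H4 stands at 17% of its change in bond order. B4-H4 stands at 31% of its change in bond order. And C1-C6? The calculation has a C1-C6 bond order of 2.16.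

Where on the way does this point lie? The three forming and breaking bonds have made 33% of their change in bond order on average, and this is an early transition state.

Which partner gives up charge? Partner A has given up 0.20 e of charge at the transition state, and partner B has taken up 0.20 e of charge at the transition state. The atom I check is C6. It carries a charge of -0.03 e on C6 at the reactant end of the path and a charge of 0.11 e on C6 at the transition state.

Now the energy. Here the level is ωB97M-V/def2-TZVP//B3LYP-D3(BJ)/def2-SVP in the gas phase, energies are told in electronic energy and a barrier is measured from the separated molecules, save where something else is named. The climb comes out as a barrier of 35.8 kcal/mol above the separated molecules, in electronic energy at ωB97M-V/def2-TZVP//B3LYP-D3(BJ)/def2-SVP in the gas phase.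

What does it cost to bend each partner into shape? The electronic distortion energy of partner A at B3LYP-D3(BJ)/def2-SVP in the gas phase, 9.8 kcal/mol, is smaller than that of partner B, 26.0 kcal/mol. The 9.8 kcal/mol of electronic energy to distort partner A, the 26.0 kcal/mol of electronic energy to distort partner B and the electronic interaction energy of -2.1 kcal/mol between them add up to the barrier of 33.7 kcal/mol in electronic energy above the separated molecules at B3LYP-D3(BJ)/def2-SVP in the gas phase.

Where does the step end? The step closes with a reaction energy of -50.8 kcal/mol between the separate, relaxed molecules of the two sides, in electronic energy at ωB97M-V/def2-TZVP//B3LYP-D3(BJ)/def2-SVP in the gas phase.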